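Which bonds have to be made and which broken in `[H]/[N:3]=[CH:9]/[C:5](C)=[CH:4]/C.O[CH3:6]>>C[CH:4](/[C:5](C)=[CH:9]\[NH2:3])[CH2:6]O`? In this step, as in every member of its class, a carbon-carbon bond forms, a hydrogen-nitrogen bond forms, a carbon-hydrogen bond breaks, a carbon-carbon single bond becomes a double bond, a carbon-carbon double bond becomes a single bond and a carbon-nitrogen double bond becomes a single bond; the members are steps that start from two molecules, all from a public data set and recomputed here. Of a structure only the changing bonds, and which of them have an atom in common, decide on membership; 9 non-hydrogen atoms is the largest member's size.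

Now put labels on those changes, starting with the two molecules. On the left you have an open chain of N3, C9, C5 and C4, with the double bonds N3-C9 and C4-C5 on either side of the single bond C5-C9. N3 carries one hydrogen, C9 one hydrogen, C5 a methyl group, and C4 a hydrogen and a methyl group. The partner is methanol: C6 carries the hydroxyl group and three hydrogens, one of them named H6. What does methanol give up? H6: C6-H6 breaks. Where does H6 end up? On N3, at one end of the chain: N3-H6 forms. And C6? It joins C4, at the other end: C4-C6 forms. Along the chain, N3-C9 drops to a single bond, C5-C9 rises to a double bond, and C4-C5 drops to a single bond. At the saddle point N3, C9, C5, C4, C6 and H6 form a ring of six atoms. In the product, C4 bears C6 with its hydroxyl group, along with its own methyl group and hydrogen, and N3 bears two hydrogens, the former H6 among them.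

Counted from the separated molecules: electronic energies, gas phase, geometries from B3LYP-D3(BJ)/def2-SVP throughout. -5.9 kcal/mol: by so much this step's barrier moves from B3LYP/def2-SVP, 47.8 kcal/mol, to B3LYP-D3(BJ)/def2-SVP, 41.9 kcal/mol. The 51 steps of its class computed alike show -6.1 kcal/mol in the median for that change, eight of ten between -7.5 kcal/mol and -5.0 kcal/mol: this step lies inside that span. An estimate for a next step of the class computed alike: its barrier at B3LYP/def2-SVP and the class's median on top, 1.4 kcal/mol either way, for the barrier at B3LYP-D3(BJ)/def2-SVP; eight of ten or more of the counted steps bear that out. If nothing is added, this step's barrier at B3LYP/def2-SVP is 5.9 kcal/mol off the one at B3LYP-D3(BJ)/def2-SVP; the sum with the median, 41.7 kcal/mol, is 0.2 kcal/mol off, within the allowance. This step belongs to the 51 steps counted.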